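The diene `Cl[C:1]1=[CH:8][CH:7]=[CH:2]C1` is a five-membered ring in which C1, C8, C7 and C2 carry the two double bonds; C1 bears a chlorine, C2 a hydrogen. In the alkene `[CH2:9]=[C:3](Cl)C(=O)OC`, C3 bears both a chlorine and the methyl ester group, and C9 is a plain methylene end. In the step `Cl[C:1]1=[CH:8][CH:7]=[CH:2]C1.COC(=O)[C:3](Cl)=[CH2:9]>>COC(=O)[C@:3]1(Cl)[C@:1]2(Cl)C[C@@H:2]([CH:7]=[CH:8]2)[CH2:9]1` C1-C3 forms and C2-C9 forms, and the reacting atoms make up a ring of six atoms at an exo transition state, with the ester carbonyl group s-cis to the reacting double bond beside it. In the product, C1 and C3 stand next to each other, each with a chlorine and with four substituents that are not hydrogen.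

The forecaster reasoned that the ring keeps the diene ready for addition and that the ester group, helped by the chlorine on C3, should make the alkene a willing partner. It expected the bond between the two chlorinated carbons to be the difficult one, so that the barrier should lie somewhat above that of a simple acrylate. For the reaction energy the forecaster argued that trading two pi bonds for two sigma bonds should release much energy, and that the neighbouring chlorinated centres would take back some of it.

For all energies that come next, the level is ωB97M-V/def2-TZVP//B3LYP-D3(BJ)/def2-SVP in the gas phase and the energies are given in electronic energy, unless something else is named; a barrier is counted from the separated molecules. The saddle point stands at a barrier of 11.9 kcal/mol in electronic energy above the separated molecules at ωB97M-V/def2-TZVP//B3LYP-D3(BJ)/def2-SVP in the gas phase. Concerning this height, the blind forecast of 19.0 kcal/mol for the barrier in electronic energy above the separated molecules at ωB97M-V/def2-TZVP//B3LYP-D3(BJ)/def2-SVP in the gas phase was 7.1 kcal/mol too high. Across the whole step the calculation finds a -30.6 kcal/mol reaction energy in electronic energy between the separate, relaxed molecules of the two sides at ωB97M-V/def2-TZVP//B3LYP-D3(BJ)/def2-SVP in the gas phase. The blind forecast of -30.0 kcal/mol for the reaction energy in electronic energy between the separate, relaxed molecules of the two sides at ωB97M-V/def2-TZVP//B3LYP-D3(BJ)/def2-SVP in the gas phase was 0.6 kcal/mol too high, which counts as a hit.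

The same saddle point can be quoted in other kinds of energy. With the vibrations included, going from electronic energy to electronic energy with zero-point energy at B3LYP-D3(BJ)/def2-SVP in the gas phase raises the barrier, counted from the separated molecules, by 1.8 kcal/mol. As a next kind, going from electronic energy to enthalpy at B3LYP-D3(BJ)/def2-SVP in the gas phase raises the barrier, counted from the separated molecules, by 1.1 kcal/mol. The free energy brings a barrier of 27.6 kcal/mol in free energy (harmonic, 1 atm) above the separated molecules at ωB97M-V/def2-TZVP//B3LYP-D3(BJ)/def2-SVP in the gas phase. The standard state of a free energy for a dissolved species is a fixed reference concentration of one mole per litre, in place of the reference pressure used for a gas. With that state and the damped treatment of low modes, the computed value is a barrier of 26.0 kcal/mol in free energy (low modes after Grimme, 1 M) above the separated molecules at ωB97M-V/def2-TZVP//B3LYP-D3(BJ)/def2-SVP in the gas phase.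

There remains the starting point of the count. From the other zero the same transition state has a barrier of 18.6 kcal/mol in electronic energy above the complex of the two partners at ωB97M-V/def2-TZVP//B3LYP-D3(BJ)/def2-SVP in the gas phase.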